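On seeing `COC(=O)[C:6]#[N+:5][N-:8]C.C1COC(C[C:7]#[CH:1])O1>>COC(=O)[c:6]1[n:5][n:8](C)[c:7](CC2OCCO2)[cH:1]1`, the forecaster judged the molecule with the ester group to be a highly reactive dipole. As drawn, from left to right, this step is a 1,3-dipolar cycloaddition of a nitrile imine to an alkyne. Partner A is `C[N-:8][N+:5]#[C:6]C(=O)OC`, which bears N5, C6 and N8, and partner B is `[CH:1]#[C:7]CC1OCCO1`, which bears C1 and C7.

Read off the drawings, partner A has the ester group on C6 and a methyl group on N8. In partner B, C1 is the terminal alkyne carbon with its hydrogen, and C7 carries the dioxolanylmethyl group. Two bonds form, C6-C1 and N8-C7, and the product is a five-membered ring of C6, N5, N8, C7 and C1.

The forecaster reasoned that the ester group would lower the orbital at C6. It reasoned that C1 would have the larger coefficient of the alkyne pair, and that C6-C1 should be the tighter contact at the saddle point. The dioxolanylmethyl group on C7 was thought to be an essentially neutral alkyl group. The forecaster expected that group to stand in the way at the end where N8 attacks, so N8-C7 should stay noticeably longer. The forecaster reasoned that the reactivity of the dipole and the strongly exothermic closure of the ring should keep the climb in check. It reasoned that the binding within the complex of the two partners should add to that climb. The forecaster concluded that strong exothermicity and long forming bonds should place the saddle point early on the path.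

Now the calculation. For everything below, the level is ωB97M-V/def2-TZVP//B3LYP-D3(BJ)/def2-SVP in the gas phase, the energies are given in electronic energy with zero-point energy and a barrier is counted from the complex of the two partners, unless something else is named. The path has a single stage. To reach the saddle point the system has to pass a barrier of 11.8 kcal/mol in electronic energy with zero-point energy above the complex of the two partners at ωB97M-V/def2-TZVP//B3LYP-D3(BJ)/def2-SVP in the gas phase. The blind forecast of 12.0 kcal/mol for the barrier in electronic energy with zero-point energy above the complex of the two partners at ωB97M-V/def2-TZVP//B3LYP-D3(BJ)/def2-SVP in the gas phase was 0.2 kcal/mol too high, which counts as a hit.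

The cost of reshaping each partner for the saddle point is the next question. The electronic distortion energy of partner B at B3LYP-D3(BJ)/def2-SVP in the gas phase, 3.9 kcal/mol, is smaller than that of partner A, 11.2 kcal/mol. Set against this distortion is an electronic interaction energy of -14.6 kcal/mol between the two distorted partners at the transition state at B3LYP-D3(BJ)/def2-SVP in the gas phase.

The geometry of the saddle point comes next, beginning with the contact between the ester-bearing carbon and the terminal alkyne carbon. The optimised structure has a C6-C1 distance of 2.24 Å at the transition state. The forecast of 2.20 Å for C6-C1 was 0.04 Å too short, which counts as a hit. On the side of the methyl-bearing nitrogen, the computed saddle point has an N8-C7 distance of 2.62 Å. The forecast of 2.55 Å for N8-C7 was 0.07 Å too short, which counts as a hit. The product, for comparison, has a C6-C1 distance of 1.42 Å at the product end of the path and an N8-C7 distance of 1.37 Å. For the step as a whole, the calculation yields a reaction energy of -107.9 kcal/mol in electronic energy with zero-point energy between the minima at the two ends of the path at ωB97M-V/def2-TZVP//B3LYP-D3(BJ)/def2-SVP in the gas phase.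

A look at the bonding itself needs a yardstick, and here the charges are IAO charges and the bond orders are of Wiberg's kind, in the IAO basis, at B3LYP-D3(BJ)/def2-SVP. Of the two new bonds, the bond order of N8-C7 at the transition state, 0.13, is smaller than that of C6-C1, 0.24. The partners' own bonds at this point are N5-N8 with a bond order of 1.57 at the transition state, C6-N5 with a bond order of 1.93 and C1-C7 with a bond order of 2.65. On charge, partner A has taken up 0.04 e of charge at the transition state, and partner B has given up 0.04 e of charge at the transition state.

Progress along the path can be put on one scale. C6-C1 has covered 18% of the way to its product bond order at the transition state, and N8-C7 has covered 10% of the way to its product bond order. Along the path N8-C7 lags behind C6-C1, with a synchronicity of 0.73 at the transition state. The two forming bonds have made 14% of their change in bond order on average at the transition state. Where the saddle point lies on the path is the remaining question. The blind forecast that the transition state would be early holds: the saddle point is early.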